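What do the two reactants share, and what sets them apart? The methyl member is `C[N:5](N[CH:8]=[O:3])[C:6]#N` and the hydrogen member is `N#[C:6][NH:5]N[CH:8]=[O:3]`. In both, N5 bears the cyano carbon C6 and is joined through a second nitrogen to the formyl carbon C8, which is doubly bonded to O3. The varied group sits on N5 itself, an atom that takes part in two of the changing bonds. N5-C8 forms and closes a three-membered ring with the second nitrogen. C6-O3 forms, and N5-C6 breaks. The cyano group thus moves from nitrogen to oxygen, as in `C[N:5](N[CH:8]=[O:3])[C:6]#N>>C[N:5]1N[C@@H:8]1[O:3][C:6]#N`. The reacting atoms N5, C6, O3 and C8 make up a ring of four atoms at the saddle point.

What would one expect of the methyl group from the structures alone? The forecaster reasoned that N5 must release C6 and attack C8 as a nucleophile. It reasoned that an alkyl group should stabilise the partial positive character building on N5 during that donation. The methyl group was also thought to destabilise the reactant somewhat, which should bring the chain toward the shape needed for closure. The forecaster thought that the extra size of the methyl group would count against this, but that it should weigh little beside the other two effects. The methyl member was therefore expected to have the lower barrier.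

Before any energy can be weighed, its convention has to be known: the level is ωB97M-V/def2-TZVP//B3LYP-D3(BJ)/def2-SVP in the gas phase and the energies are given in electronic energy, unless something else is named; a barrier is counted from the minimum at the reactant end of the path. On the question of which member, the blind forecast that the methyl member would have the lower barrier holds: the barrier in electronic energy above the minimum at the reactant end of the path at ωB97M-V/def2-TZVP//B3LYP-D3(BJ)/def2-SVP in the gas phase for the hydrogen member, 81.8 kcal/mol, is higher than that for the methyl member, 75.9 kcal/mol. The blind forecast of 2.0 kcal/mol for the gap by which the methyl member would lie below the other, both barriers taken in electronic energy above the minimum at the reactant end of the path at ωB97M-V/def2-TZVP//B3LYP-D3(BJ)/def2-SVP in the gas phase, came out 3.9 kcal/mol too small. From one member to the other, the barrier in electronic energy above the minimum at the reactant end of the path at ωB97M-V/def2-TZVP//B3LYP-D3(BJ)/def2-SVP in the gas phase of the methyl member lies 5.9 kcal/mol below that of the hydrogen member.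

Where does each step end? In the calculation, the reaction energy in electronic energy between the minima at the two ends of the path at ωB97M-V/def2-TZVP//B3LYP-D3(BJ)/def2-SVP in the gas phase for the hydrogen member, 35.0 kcal/mol, and that for the methyl member, 34.3 kcal/mol, are about the same.

How far has each bond come at the saddle point? One definition is needed here: by bond order is meant the Wiberg bond order in the IAO basis, at B3LYP-D3(BJ)/def2-SVP. The varied group stands on N5. The bonds to ask about are N5-C8 and N5-C6. For the methyl case, at the transition state of the methyl member, N5-C6 is less advanced than N5-C8, and N5-C8 is further along than C6-O3 at the transition state of the methyl member. With hydrogen on N5, at the transition state of the hydrogen member, N5-C6 is less advanced than N5-C8, and N5-C8 is further along than C6-O3 at the transition state of the hydrogen member. As for the place along the path, the transition state is central in both members. Set side by side, the two members are about the same in the N5-C8 distance, the C6-O3 distance, the N5-C6 distance, the share of its change in bond order that N5-C8 has made, the share of its change in bond order that C6-O3 has made and the share of its change in bond order that N5-C6 has made, all at the transition state.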